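`[BH3-:4][NH3+:1].C/[N:6]=[CH:2]/C1CCC1>>[BH2:4][NH2:1].C[NH:6][CH2:2]C1CCC1`

`[BH3-:4][NH3+:1].C/[CH:2]=[N:6]/C>>[BH2:4][NH2:1].C[CH2:2][NH:6]C`

The two reactions drawn here belong to one class: read from left to right, each is a transfer of two hydrogens from an amine borane to an imine.

The single change between the two structures is the group on C2 of the imine: a cyclobutyl ring in the cyclobutyl member, a methyl group in the methyl member. Both members start from the same amine borane, in which N1, with three hydrogens and a formal positive charge, is bonded to B4, with three hydrogens and a formal negative charge. In each imine, C2 carries one hydrogen and is double-bonded to N6, and N6 bears a methyl group. In both reactions, H1-N1 and B4-H4 break, H1-N6 and H4-C2 form, and C2-N6 drops to a single bond. The changed group stands directly on C2, an atom that gains a bond to the former H4. One product is the boron-nitrogen compound in which B4 and N1 carry two hydrogens each. The other is a secondary amine, with H1, a methyl group and C2 on N6; C2 is now a methylene bearing the cyclobutyl ring in the cyclobutyl member and the methyl group in the methyl member.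

Either member's barrier starts from the separated molecules; the energies at both levels rest on the geometries optimised at B3LYP-D3(BJ)/def2-SVP; the numbers compared are electronic energies in the gas phase; at 1.0 kcal/mol or less a gap counts as too close to call. At M06-2X/def2-TZVP the calculation gives 9.8 kcal/mol for the cyclobutyl member and 10.8 kcal/mol for the methyl member: 1.0 kcal/mol apart, and so too close to call. At ωB97M-V/def2-TZVP one finds a barrier of 11.4 kcal/mol for the cyclobutyl member and of 12.7 kcal/mol for the methyl member: the two lie 1.3 kcal/mol apart, and the cyclobutyl member has the lower barrier. The change from M06-2X/def2-TZVP to ωB97M-V/def2-TZVP moves the cyclobutyl member's barrier by +1.6 kcal/mol and the methyl member's by +1.9 kcal/mol: the gap (the methyl member's barrier less the cyclobutyl member's) goes from +1.0 kcal/mol to +1.3 kcal/mol and so moves by 0.3 kcal/mol. Across 148 counted pairs of 122 reactions in this class, by size, the median move is 1.8 kcal/mol for a barrier and 0.3 kcal/mol for a gap, and eight gaps of ten move by 0.6 kcal/mol or less; of the 90 pairs whose gap is called at M06-2X/def2-TZVP, the order at ωB97M-V/def2-TZVP is the same in 80, the reverse in none and too close to call in 10; this pair is among those counted. Turning to a further pair of the class, carry the gap over from M06-2X/def2-TZVP to ωB97M-V/def2-TZVP unchanged and allow 0.6 kcal/mol, which covers eight cases of ten; the barriers themselves move at least twice as far: 1.8 kcal/mol in the median against 0.3 kcal/mol; these numbers leave aside how near either level comes to the truth. Here the gap moves by 0.3 kcal/mol, which is within the allowance of 0.6 kcal/mol; at M06-2X/def2-TZVP the two are too close to call; at ωB97M-V/def2-TZVP the cyclobutyl member has the lower barrier.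

How often such an estimate holds was counted on some computed cases of the class; for further cases it may hold less often.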